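What could the forecaster see, and what not? The forecaster could see the structures and the bonds that change, and it saw no number of the calculation. Drawn out, the step is `C1CC[CH:7]=[N+:3]([O-:9])C1.c1cc([C:4]#[CH:6])ccn1>>c1cc([C:4]2=[CH:6][C@H:7]3CCCC[N:3]3[O:9]2)ccn1`. The step drawn here, read from left to right, is a 1,3-dipolar cycloaddition of a nitrone to an alkyne. Partner A is `[O-:9][N+:3]1=[CH:7]CCCC1`, which bears N3, C7 and O9, and partner B is `[CH:6]#[C:4]c1ccncc1`, which bears C4 and C6.

What can be read off the drawing? In partner A, C7 is doubly bonded to N3, which also carries O9 and a formal positive charge. O9 carries a formal negative charge. In partner B, C4 bears the pyridyl group and is triply bonded to C6, which carries hydrogen. On the right, two bonds form, C7-C6 and O9-C4. C7-N3 drops to a single bond, C6-C4 drops to a double bond, and a ring of five atoms closes through C7, N3, O9, C4 and C6.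

What has to be known beyond the drawing? Three things: the height of the barrier, the lengths of the two new bonds at the transition state, and the position of that transition state along the path.

The forecaster reasoned that the pyridyl group would pull down the empty orbital of the alkyne. It reasoned that the main interaction would then run from the filled orbital of the nitrone into the alkyne, strongest at C7 and C6, mistaking C7 for the end where that filled orbital is largest, which in a nitrone is the oxygen. The forecaster concluded that C7-C6 should be the shorter forming bond at the transition state and that O9-C4 should be the longer. It judged that an alkyne should be a worse partner than an alkene because its linear carbons must bend. The forecaster thought that the barrier should not be unusually low. It reasoned that the bond reorganisation would offset the large release of energy, and that the transition state should be central.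

Each of these questions needs a number. A height needs a zero and a level: unless the sentence names something else, read every energy as electronic energy at ωB97M-V/def2-TZVP on geometries from B3LYP-D3(BJ)/def2-SVP in the gas phase and every barrier as measured from the complex of the two partners. How many stages does the path take? The path runs in one stage.

What does it cost to bend the partners into shape, and what comes back from their contact? The 10.5 kcal/mol of electronic energy to distort partner A, the 9.9 kcal/mol of electronic energy to distort partner B and the electronic interaction energy of -17.1 kcal/mol between them add up to the barrier of 3.3 kcal/mol in electronic energy above the separated molecules at B3LYP-D3(BJ)/def2-SVP in the gas phase. Which height does the step need above the complex? The calculation gives a 14.9 kcal/mol barrier above the complex of the two partners, in electronic energy at ωB97M-V/def2-TZVP//B3LYP-D3(BJ)/def2-SVP in the gas phase. The blind forecast of 17.0 kcal/mol for the barrier in electronic energy above the complex of the two partners at ωB97M-V/def2-TZVP//B3LYP-D3(BJ)/def2-SVP in the gas phase proved 2.1 kcal/mol too high. And what lies between the two ends of the path? Next comes a reaction energy that comes to -45.3 kcal/mol between the minima at the two ends of the path, in electronic energy at ωB97M-V/def2-TZVP//B3LYP-D3(BJ)/def2-SVP in the gas phase.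

Now the geometry. How long is the carbon-carbon contact? The optimised structure has C7-C6 at 2.15 Å at the transition state. The forecast of 2.18 Å for C7-C6 proved 0.03 Å too long, which counts as a hit. And the carbon-oxygen contact? Here the structure has O9-C4 at 2.22 Å. The forecast of 2.30 Å for O9-C4 proved 0.08 Å too long, which counts as a hit. For scale, the path ends with C7-C6 at 1.51 Å at the product end of the path and O9-C4 at 1.38 Å.

The next question needs a definition: by bond order is meant the Wiberg bond order in the IAO basis, by charge the IAO charge, at B3LYP-D3(BJ)/def2-SVP. What do the forming bonds show? The transition state has a bond order of 0.35 for C7-C6 at the transition state and a bond order of 0.25 for O9-C4. Among the bonds already present, the same structure has a bond order of 1.36 for C7-N3, a bond order of 2.46 for C6-C4 and a bond order of 1.24 for O9-N3. What share of the whole change do the new bonds show at this point? C7-C6 has made 35% of its change in bond order, and O9-C4 has made 24% of its change in bond order. The two forming bonds have made 30% of their change in bond order on average. The blind forecast that the transition state would be central does not hold: this is an early transition state.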